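`N[CH2:8]O.C[C:5](=O)[OH:7]`

On the drawing, an amino group and a hydroxyl group share the carbon C8, while a methyl group, a carbonyl oxygen and the hydroxyl oxygen O7 sit on C5 of the acid: `N[CH2:8]O.C[C:5](=O)[OH:7]>>C[C:5](=O)[C@@H:8](N)O.[OH2:7]`. Sorted by what happens to the bonds, this step stands with steps that start from two molecules, from a public data set, recomputed alike, in which likewise a carbon-carbon bond forms, a hydrogen-oxygen bond forms, a carbon-hydrogen bond breaks and a carbon-oxygen bond breaks. For the class it counts which bonds change and which of them share an atom, nothing else in the molecules; no member has more than 10 non-hydrogen atoms. Aminomethanol is the molecule that gives up a hydrogen. Its carbon C8 carries two hydrogens, and H8 is one of them. Acetic acid offers C5, its carbonyl carbon, and O7, which carries a hydrogen of its own. Four bonds change in this one step. C8-H8 breaks and C5-O7 breaks. C8-C5 forms, a new carbon-carbon bond, and H8-O7 forms. At the saddle point C8, H8, O7 and C5 make up a ring of four atoms. Two molecules go in and two come out. One of them is water, built from O7, its own hydrogen and H8. The other is a ketone whose carbonyl carbon C5 now bears C8 where O7 stood. C8 now bears one hydrogen, and with its amino group, its hydroxyl group and C5 it is a stereocentre, drawn as one of its two mirror forms. Electronic energies in the gas phase, barriers from the separated molecules; both levels on geometries from B3LYP-D3(BJ)/def2-SVP. -5.5 kcal/mol: by so much this step's barrier moves from B3LYP/def2-SVP, 74.0 kcal/mol, to B3LYP-D3(BJ)/def2-SVP, 68.5 kcal/mol. Its class, 72 steps computed alike, has a median of -5.5 kcal/mol for that change, with eight of ten from -7.0 kcal/mol to -4.1 kcal/mol: this step lies inside that span. The barrier at B3LYP-D3(BJ)/def2-SVP of a next step computed alike is estimated by its barrier at B3LYP/def2-SVP with the class's median added, give or take 1.5 kcal/mol: in the class itself that held for eight of ten or more of the steps. This step's own barriers, 74.0 kcal/mol at B3LYP/def2-SVP and 68.5 kcal/mol at B3LYP-D3(BJ)/def2-SVP, differ by 5.5 kcal/mol; adding the median gives 68.5 kcal/mol and leaves 0.0 kcal/mol: within the allowance. This step is itself among the 72 steps counted.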